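What could the forecaster see, and what not? The forecaster had the structures and the list of bonds that change, and it had no number from the calculation. The reaction as drawn is `CO[C:4]1=[CH:8]CCCC1=O.FC(F)(F)[C:3](=[O:7])[O:5][OH:1]>>CO[C@@:4]12C(=O)CCC[C@@H:8]1[O:1]2.FC(F)(F)[C:3]([OH:7])=[O:5]`. The step drawn here, read from left to right, is an epoxidation of an alkene by a peracid (the Prilezhaev reaction). Partner A is `CO[C:4]1=[CH:8]CCCC1=O`, which bears C4 and C8, and partner B is `[O:7]=[C:3]([O:5][OH:1])C(F)(F)F`, which bears O1, C3, O5, O7 and H1.

What can be read off these drawings? C4 carries the methoxy group and stands next to the ring ketone carbon, while C8 is the other end of the double bond. In partner B, O1 carries H1 and is joined to O5, O5 is joined to C3, and C3 carries O7 as its carbonyl oxygen along with the trifluoromethyl group. The new bonds are C4-O1, C8-O1 and H1-O7, and the bonds that break are O1-O5 and O1-H1. C4-C8 drops to a single bond, C3-O7 drops to a single bond, and O5-C3 rises to a double bond.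

How high should the barrier be? The forecaster reasoned that the methoxy oxygen would feed electron density into the double bond. The forecaster judged that the pull of the ketone would be the weaker effect. It expected a good nucleophile to meet the electrophilic oxygen. The forecaster argued that the trifluoromethyl group would make the peracid strongly electrophilic. Both factors should lower the barrier and should shift the transition state toward the reactant side. From these factors the forecaster inferred its figure for the barrier.

What should the transition state look like? The forecaster reasoned that C4 could stabilise positive charge through the methoxy oxygen. O1 should therefore stay well away from C4. The O1-O5 bond should stretch only moderately. The forecaster concluded that short progress along the breaking bond and long forming bonds would describe an early transition state.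

What does the saddle point look like in the calculation? The computed structure is a saddle point with a single imaginary frequency of 367i cm-1. The path runs in two stages through a single transition state, with no minimum between them. The optimised geometry has C4-O1 at 2.38 Å at the transition state; the forecast of 2.30 Å for C4-O1 turned out 0.08 Å too short, which counts as a hit. C8-O1 at the transition state, 2.16 Å, is shorter than C4-O1, 2.38 Å. The peroxide link opens the path with O1-O5 at 1.43 Å at the reactant end of the path and stands at the saddle point with O1-O5 at 1.74 Å at the transition state. The forecast of 1.88 Å for O1-O5 turned out 0.14 Å too long, which counts as a hit.

Where is the hydrogen at that point? The path opens with O1-H1 at 0.99 Å at the reactant end of the path, and the saddle point has O1-H1 at 0.99 Å at the transition state. O1-H1 at the transition state, 0.99 Å, is shorter than H1-O7, 1.83 Å.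

How far have the bonds come? The charges are IAO charges and the bond orders are of Wiberg's kind, in the IAO basis, at B3LYP-D3(BJ)/def2-SVP. The bond order of C4-O1 at the transition state, 0.12, is smaller than that of C8-O1, 0.24, and the bond order of O1-O5 at the transition state, 0.60, is smaller than that of O1-H1, 0.77. At the double bond of partner A the saddle point has a bond order of 1.47 for C4-C8 at the transition state. Around C3 it has a bond order of 1.28 for O5-C3 and a bond order of 1.67 for C3-O7. On the forming side, C4-O1 has made 14% of its change in bond order, and C8-O1 has made 27% of its change in bond order. On the breaking side, O1-O5 has made 38% of its change in bond order, while O1-H1 has made -3% of its change in bond order. On average the several forming and breaking bonds stand at 17% of their change in bond order. The blind forecast that the transition state would be early holds: this is an early transition state.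

In what sequence do the bonds change? Along the path C4-O1 lags behind O1-O5, and along the path C4-O1 lags behind C8-O1. For the hydrogen, along the path O1-H1 lags behind O1-O5. Along the path H1-O7 and O1-H1 change together.

What moves in the imaginary mode? Of the stretching of the several forming and breaking bonds in the imaginary mode, C8-O1 makes up 43%. Turning to the peroxide link, of the stretching of the several forming and breaking bonds in the imaginary mode, O1-O5 makes up 34%. For the remaining carbon, of the stretching of the several forming and breaking bonds in the imaginary mode, C4-O1 makes up 22%.

What do the energies of the step look like? Unless something else is named, an energy here is an electronic energy at ωB97M-V/def2-TZVP on geometries from B3LYP-D3(BJ)/def2-SVP in the gas phase and a barrier is counted from the complex of the two partners. Between the two ends of the path the calculation places a -54.7 kcal/mol reaction energy in electronic energy between the minima at the two ends of the path at ωB97M-V/def2-TZVP//B3LYP-D3(BJ)/def2-SVP in the gas phase.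

What does it cost each molecule to take up its shape at the saddle point? The electronic distortion energy of partner A at B3LYP-D3(BJ)/def2-SVP in the gas phase, 2.8 kcal/mol, is smaller than that of partner B, 17.3 kcal/mol. Against these costs stands an electronic interaction energy of -18.1 kcal/mol between the two distorted partners at the transition state at B3LYP-D3(BJ)/def2-SVP in the gas phase.

How high is the climb? The barrier in electronic energy above the complex of the two partners in the gas phase, always with the saddle point and the minima on both sides as optimised at B3LYP-D3(BJ)/def2-SVP, comes to 17.5 kcal/mol at B3LYP-D3(BJ)/def2-SVP, 28.7 kcal/mol at M06-2X/6-311+G(d,p), 20.2 kcal/mol at PBE0-D3(BJ)/def2-SVP, 26.0 kcal/mol at ωB97X-D/def2-SVP and 24.8 kcal/mol at ωB97M-V/def2-TZVP. The blind forecast of 11.0 kcal/mol for the barrier in electronic energy above the complex of the two partners at ωB97M-V/def2-TZVP//B3LYP-D3(BJ)/def2-SVP in the gas phase turned out 13.8 kcal/mol too low.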